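Start with the groups. In `FC(F)(F)/[CH:2]=[CH:4]/[CH:7]=[CH2:5]` the trifluoromethyl group sits on C2, at one end of the chain C2, C4, C7, C5, and C5 at the other end is a bare methylene end. In `CCC(=O)[C:6](C)=[CH2:8]` C6 carries a methyl group and the propanoyl group, while C8 is a bare methylene end. The whole step is drawn as `FC(F)(F)/[CH:2]=[CH:4]/[CH:7]=[CH2:5].CCC(=O)[C:6](C)=[CH2:8]>>CCC(=O)[C@:6]1(C)[C@H:2](C(F)(F)F)[CH:4]=[CH:7][CH2:5][CH2:8]1`.

The step drawn here, read from left to right, is a Diels-Alder reaction.

Two bonds form, C5-C8 and C2-C6. C7-C4 rises to a double bond, C5-C7 drops to a single bond, C4-C2 drops to a single bond and C8-C6 drops to a single bond. The drawn product holds a six-membered ring of C2, C4, C7, C5, C8 and C6, with the substituted carbons C2 and C6 side by side. At the saddle point the reacting atoms form a ring of six atoms, and its shape is endo, with the propanoyl carbonyl group s-cis to the reacting C8-C6 double bond. That saddle point and the minima on both sides were optimised at B3LYP-D3(BJ)/def2-SVP in the gas phase. How high is the barrier there, and what does each other level make of it on these same structures?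

For the energies, unless something else is named, barriers are counted from the separated molecules and given in electronic energy, in the gas phase, at B3LYP-D3(BJ)/def2-SVP. The other levels are taken one functional after another. Start with the level whose name opens the same way: going from B3LYP-D3(BJ)/def2-SVP to B3LYP/6-31G(d)//B3LYP-D3(BJ)/def2-SVP, in electronic energy in the gas phase, raises the barrier, counted from the separated molecules, by 11.7 kcal/mol. Next comes the level with that same basis set: going from B3LYP-D3(BJ)/def2-SVP to M06-2X/6-31G(d)//B3LYP-D3(BJ)/def2-SVP, in electronic energy in the gas phase, raises the barrier, counted from the separated molecules, by 3.8 kcal/mol. Last comes the level with a third functional and a third basis set: going from B3LYP-D3(BJ)/def2-SVP to PBE0-D3(BJ)/def2-TZVP//B3LYP-D3(BJ)/def2-SVP, in electronic energy in the gas phase, raises the barrier, counted from the separated molecules, by 4.0 kcal/mol.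

Now the barriers themselves. The calculation starts from a barrier of 8.5 kcal/mol at B3LYP-D3(BJ)/def2-SVP in the gas phase, in electronic energy, above the separated molecules. The first of the other levels gives the step a barrier of 20.2 kcal/mol at B3LYP/6-31G(d)//B3LYP-D3(BJ)/def2-SVP in the gas phase, in electronic energy, above the separated molecules. The second gives it a barrier of 12.3 kcal/mol at M06-2X/6-31G(d)//B3LYP-D3(BJ)/def2-SVP in the gas phase, in electronic energy, above the separated molecules. The third gives it a barrier of 12.5 kcal/mol at PBE0-D3(BJ)/def2-TZVP//B3LYP-D3(BJ)/def2-SVP in the gas phase, in electronic energy, above the separated molecules.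

What about the two ends of the step, the separate starting molecules and the ring product `CCC(=O)[C@@]1(C)CCC=C[C@H]1C(F)(F)F`? Here the calculation starts from a -41.4 kcal/mol reaction energy at B3LYP-D3(BJ)/def2-SVP in the gas phase, in electronic energy, between the separate, relaxed molecules of the two sides. In the same order of levels, the step then carries a -28.7 kcal/mol reaction energy at B3LYP/6-31G(d)//B3LYP-D3(BJ)/def2-SVP in the gas phase, in electronic energy, between the separate, relaxed molecules of the two sides. After that stands a -48.3 kcal/mol reaction energy at M06-2X/6-31G(d)//B3LYP-D3(BJ)/def2-SVP in the gas phase, in electronic energy, between the separate, relaxed molecules of the two sides. The list closes with a -42.4 kcal/mol reaction energy at PBE0-D3(BJ)/def2-TZVP//B3LYP-D3(BJ)/def2-SVP in the gas phase, in electronic energy, between the separate, relaxed molecules of the two sides.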